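`CC(C)/[CH:1]=[S+:2]/[O-:6].C/[CH:3]=[CH:9]/c1ccco1`

A ring of five reacting atoms, C1, S2, O6, C9 and C3, is where the bonds change at the saddle point of the step `CC(C)/[CH:1]=[S+:2]/[O-:6].C/[CH:3]=[CH:9]/c1ccco1>>CC(C)[C@@H:1]1[S:2][O:6][C@@H:9](c2ccco2)[C@@H:3]1C`. As drawn, from left to right, this step is a 1,3-dipolar cycloaddition of a sulfine (a thiocarbonyl oxide) to an alkene.

On the left, C1 carries the isopropyl group and is double-bonded to S2, which bears O6; S2 has a formal positive charge and O6 a formal negative one. In the other molecule, C3 carries the methyl group and is double-bonded to C9, which carries the furan ring. On the right stands a five-membered ring that runs C1, S2, O6, C9, C3. C1-C3 and O6-C9 are the two new bonds. C1-S2 drops to a single bond, and C3-C9 drops to a single bond. The transition state is endo, with the methyl group on the alkene as the reference group.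

The saddle point and the minima on both sides were optimised at B3LYP-D3(BJ)/def2-SVP in gas phase, and each other level named below is a single point on those geometries. Two questions stand open. What does going to each of the other levels do to the barrier of this step, and how high is the barrier at each one? Throughout, energies are given in electronic energy at B3LYP-D3(BJ)/def2-SVP in the gas phase, unless something else is named, and a barrier is counted from the separated molecules.

The shifts come before the barriers, beginning with the level that keeps the basis set of the optimisation. Set against B3LYP-D3(BJ)/def2-SVP, B3LYP/def2-SVP//B3LYP-D3(BJ)/def2-SVP raises the barrier, counted from the separated molecules, by 11.2 kcal/mol, both in electronic energy in the gas phase. Two further levels share one functional and differ in basis set. For the first of these, set against B3LYP-D3(BJ)/def2-SVP, ωB97X-D/6-311+G(d,p)//B3LYP-D3(BJ)/def2-SVP raises the barrier, counted from the separated molecules, by 7.7 kcal/mol, both in electronic energy in the gas phase. For the second, set against B3LYP-D3(BJ)/def2-SVP, ωB97X-D/def2-TZVP//B3LYP-D3(BJ)/def2-SVP raises the barrier, counted from the separated molecules, by 13.7 kcal/mol, both in electronic energy in the gas phase.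

Now the barriers themselves, in the same order of levels. The optimisation itself yields a barrier in electronic energy above the separated molecules at B3LYP-D3(BJ)/def2-SVP in the gas phase that comes to 6.3 kcal/mol. The single point on the same basis set shows a barrier in electronic energy above the separated molecules at B3LYP/def2-SVP//B3LYP-D3(BJ)/def2-SVP in the gas phase that comes to 17.5 kcal/mol. Next stands a barrier in electronic energy above the separated molecules at ωB97X-D/6-311+G(d,p)//B3LYP-D3(BJ)/def2-SVP in the gas phase that comes to 14.0 kcal/mol. The remaining single point gives a barrier in electronic energy above the separated molecules at ωB97X-D/def2-TZVP//B3LYP-D3(BJ)/def2-SVP in the gas phase that comes to 20.0 kcal/mol.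

What does the calculation give for the whole step, from the separated reactants to the product? The optimisation itself yields a reaction energy of -38.5 kcal/mol in electronic energy between the separate, relaxed molecules of the two sides at B3LYP-D3(BJ)/def2-SVP in the gas phase. The single point on the same basis set shows a reaction energy of -27.2 kcal/mol in electronic energy between the separate, relaxed molecules of the two sides at B3LYP/def2-SVP//B3LYP-D3(BJ)/def2-SVP in the gas phase. Next stands a reaction energy of -38.4 kcal/mol in electronic energy between the separate, relaxed molecules of the two sides at ωB97X-D/6-311+G(d,p)//B3LYP-D3(BJ)/def2-SVP in the gas phase. The remaining single point gives a reaction energy of -27.0 kcal/mol in electronic energy between the separate, relaxed molecules of the two sides at ωB97X-D/def2-TZVP//B3LYP-D3(BJ)/def2-SVP in the gas phase.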